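`C[C:5]1([NH2:4])[NH+]=[C-:1][N:9]=[C:6]1N`

Question: for the shift of the amino group N4 from C5 to C1 in `C[C:5]1([NH2:4])[NH+]=[C-:1][N:9]=[C:6]1N`, giving `C[c:5]1[nH][c:1]([NH2:4])[n:9][c:6]1N`, what did a forecast from the structures alone say about the transition state, and what does the calculation give?

The forecaster could see the two drawn structures, the list of bonds that change, and the method and medium. It could see no energy, no length and no bond order. The drawings show a five-membered ring. C1 carries a formal negative charge and sits next to a ring nitrogen with a formal positive charge. C5 is a saturated ring carbon that bears a methyl group and the amino nitrogen N4, and it is joined to that same positively charged nitrogen. C1-N4 forms and C5-N4 breaks, so the amino group moves across one ring atom. The reacting atoms form a ring of four atoms at the transition state. In the product the formal charges are gone.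

The forecaster pictured C1 as a carbene centre with an empty orbital that the lone pair on N4 could enter. It reasoned that this pairing would make the shift easy, and that the developing ring bonding of the product would ease the stretching of the bond from C5 to N4. The forecaster judged that the four-membered arrangement would still cost something, so that the barrier should not vanish. The forecaster thought the step would release a great deal of energy, since the product has no carbene centre and no separated charges. From that release it inferred that the saddle point should come early. The old bond to C5 was expected to be little stretched there, and the new bond to C1 was expected to be still long.

Now the geometry of the optimised saddle point, beginning with the new bond. The calculation finds C1-N4 at 1.68 Å at the transition state, against C1-N4 at 1.39 Å at the product end of the path. On this distance, the blind forecast of 1.95 Å for C1-N4 at the transition state came out 0.27 Å too long. The bond that breaks starts with C5-N4 at 1.45 Å at the reactant end of the path, and the saddle point has C5-N4 at 1.95 Å at the transition state. The forecast of 1.75 Å for C5-N4 came out 0.20 Å too short.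

How far have the two bonds come? A word on the measures used: the charges are IAO charges and the bond orders are of Wiberg's kind, in the IAO basis, at B3LYP-D3(BJ)/def2-SVP. By these measures C1-N4 stands at 74% of its change in bond order at the transition state, and C5-N4 stands at 53% of its change in bond order. Computed over both, on average the two forming and breaking bonds stand at 64% of their change in bond order. Regarding the place of the saddle point on the path, the blind forecast that the transition state would be early does not hold: the saddle point is late.

What remains is the height of the climb. For the convention, energies are given in electronic energy at M06-2X/def2-TZVP//B3LYP-D3(BJ)/def2-SVP in the gas phase, unless something else is named, and a barrier is counted from the minimum at the reactant end of the path. The two ends of the path are separated by a reaction energy of -49.0 kcal/mol in electronic energy between the minima at the two ends of the path at M06-2X/def2-TZVP//B3LYP-D3(BJ)/def2-SVP in the gas phase. The shift of the amino group has a barrier in electronic energy above the minimum at the reactant end of the path at M06-2X/def2-TZVP//B3LYP-D3(BJ)/def2-SVP in the gas phase that comes to 75.0 kcal/mol. For this quantity, the blind forecast of 22.0 kcal/mol for the barrier in electronic energy above the minimum at the reactant end of the path at M06-2X/def2-TZVP//B3LYP-D3(BJ)/def2-SVP in the gas phase came out 53.0 kcal/mol too low.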